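`CC(C)(OC(F)(F)F)[C:2]#[CH:7].Cl[B:3](Cl)[Cl:8]>>CC(C)(OC(F)(F)F)/[C:2](=[CH:7]/[Cl:8])[B:3](Cl)Cl`

`CCC(C)(C)[C:2]#[CH:7].Cl[B:3](Cl)[Cl:8]>>CCC(C)(C)/[C:2](=[CH:7]/[Cl:8])[B:3](Cl)Cl`

The two reactions shown share their class: either one, taken from left to right as drawn, is a haloboration of an alkyne, boron and the halogen adding to one side over four centres.

Both the trifluoromethoxy member and the ethyl member take boron trichloride as the partner, and both put the same four atoms to work: the alkyne carbons C2 and C7, boron B3 and chlorine Cl8. On the left-hand side of each reaction stand two separate molecules: a terminal alkyne, with C7 as its end carbon, and boron trichloride. On the right-hand side stands one molecule, an alkene with a dichloroboryl group on C2 and chlorine on C7. Reading across the arrow, two new bonds appear, C2-B3 and C7-Cl8. One bond is gone, B3-Cl8. C2-C7 is a triple bond on the left and a double bond on the right.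

The one change between the members is a group on the carbon bonded to C2. In the trifluoromethoxy member, that carbon carries a trifluoromethoxy group, attached through its oxygen. In the ethyl member, it carries an ethyl group, attached through its methylene carbon. On both sides of each reaction, that one carbon separates the changed group from C2.

Which member has the lower, that is the more negative, reaction energy is said only for differences above 1.0 kcal/mol; a reaction energy is, for both members, the difference between the separate, relaxed molecules of the two sides, left-hand side subtracted from right-hand side; the level B3LYP-D3(BJ)/def2-SVP and the gas phase are common to the four reaction energies; neither kind of energy has structures of its own: structures and harmonic frequencies are those of B3LYP-D3(BJ)/def2-SVP; in the free energies the temperature is 298.15 K and each molecule is an ideal gas at 1 atm; a product that is one molecule has less free motion than the two reactants had, and only the free energy counts that loss of entropy.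

For the reaction energy in electronic energy the calculation returns -21.6 kcal/mol for the trifluoromethoxy member and -18.7 kcal/mol for the ethyl member: the trifluoromethoxy member is lower in reaction energy by 2.9 kcal/mol.

The trifluoromethoxy member has a reaction energy of -7.6 kcal/mol in free energy, the ethyl member one of -4.5 kcal/mol; the trifluoromethoxy member's reaction energy is the lower of the two, by 3.1 kcal/mol.

The ethyl member's reaction energy less the trifluoromethoxy member's equals the energy of an exchange on paper, in which the ethyl member's reaction runs forwards and the trifluoromethoxy member's backwards.

The shifts from electronic energy to free energy are +14.0 kcal/mol (the trifluoromethoxy member) and +14.2 kcal/mol (the ethyl member); with its sign, the difference is +2.9 kcal/mol before and +3.1 kcal/mol after the change, 0.2 kcal/mol apart.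

From 61 reactions of this class 52 pairs were formed and counted: the median sizes are 14.0 kcal/mol for the shift of a reaction energy and 0.4 kcal/mol for the change of a difference; in eight pairs out of ten the change stays at 0.8 kcal/mol or less; a lower member can be named in electronic energy in 28 pairs: in free energy the same member is lower in 25, the other in none, and the call is too close in 3; this pair was itself counted for the class.

Looking ahead to the next pair of this class, estimate the difference in free energy by the one in electronic energy; eight times out of ten the two lie within 0.8 kcal/mol; of the 28 ranked pairs the ranking survives in 25; a difference changes by 0.4 kcal/mol in the median, a reaction energy on its own shifts by 14.0 kcal/mol: at least twice as much; whether the harmonic treatment is right in itself, these counts do not say.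

For this pair the rule is off by 0.2 kcal/mol, a miss within the 0.8 kcal/mol that covers eight pairs in ten; the ranking is the same both times: the trifluoromethoxy member lies lower in electronic energy and in free energy.

How often such an estimate holds was counted on some computed cases of the class; for further cases it may hold less often.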